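Which bonds have to be made and broken in `[N-:6]=[N+:4]=[O:7].C[Si](C)(C)CC[C:8]#[CH:1]>>C[Si](C)(C)CC[c:8]1[n:6][n:4][o:7][cH:1]1`?

As drawn, from left to right, this step is a 1,3-dipolar cycloaddition of nitrous oxide to an alkyne.

Two new bonds form, O7-C1 and N6-C8, and the drawing shows no bond that breaks outright. Nitrous oxide, `[N-:6]=[N+:4]=[O:7]`, is a chain of three atoms: N6 at one end with a formal negative charge, N4 in the centre with a formal positive charge, and O7 at the other end with no formal charge. Both of its bonds, N4-N6 and O7-N4, are drawn double. The alkyne, `[CH:1]#[C:8]CC[Si](C)(C)C`, has its triple bond between C1 and C8. C1 is the terminal carbon and carries one hydrogen. C8 carries a chain of two methylene groups that ends at the silicon of a trimethylsilyl group. The product, `C[Si](C)(C)CC[c:8]1[cH:1][o:7][n:4][n:6]1`, has a five-membered ring in the sequence O7, N4, N6, C8, C1, and it carries no formal charge.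

Nothing was optimised in a solvent model: the gas-phase geometries are kept, and the energy in such a model is computed on them as they are; every barrier here is an electronic energy at B3LYP-D3(BJ)/def2-SVP; as its zero a barrier has the separated molecules. This step has a barrier of 23.1 kcal/mol in the gas phase and one of 25.0 kcal/mol in a conductor-like polarizable continuum model of acetonitrile; that makes a shift of +1.9 kcal/mol. With 99 steps of this class counted, the barrier shifts by a median of +1.7 kcal/mol, in eight of ten steps by +1.3 kcal/mol to +2.3 kcal/mol; this step is one of the counted; it lies within that span. Should a further step of the class come up, add 1.7 kcal/mol to the value in the gas phase, and the result estimates that step's barrier in the conductor-like model of acetonitrile, the margin being 0.6 kcal/mol (so far does the span reach from its median); the margin tells how well the one medium's barrier can stand in for the other's, nothing on the continuum model's accuracy. This step's barrier by the rule is 23.1 kcal/mol plus 1.7 kcal/mol, which is 24.8 kcal/mol; in the conductor-like model of acetonitrile the calculation finds 25.0 kcal/mol, and that leaves 0.2 kcal/mol, inside the margin; without the 1.7 kcal/mol of the rule the gap is 1.9 kcal/mol.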